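The reactant end of the path holds `C[CH2:8][S:3][S@:5](c1cc(F)cc(F)c1)=[O:7]`. Its two sulfur atoms are bonded to each other: S3 carries the ethyl group through C8, and S5 carries the oxygen O7 and a phenyl ring with fluorine at both meta positions. H8 is one of the two hydrogens on C8, the ethyl carbon attached to S3. Read along the chain, H8, C8, S3, S5 and O7 are five atoms in a row.

The step as drawn is `C[CH2:8][S:3][S@:5](c1cc(F)cc(F)c1)=[O:7]>>C[CH:8]=[S:3].Fc1cc(F)cc([S:5][OH:7])c1`. The step drawn here, read from left to right, is a syn elimination of a thiosulfinate over five centres, giving a thiocarbonyl compound and a sulfenic acid.

Reading the two sides against each other gives the changes in bonding. One bond forms, H8-O7, and two bonds break, H8-C8 and S3-S5. C8-S3 rises to a double bond, and S5-O7 drops to a single bond. H8 thus passes from one end of the row of five atoms to the other. The methyl group stays on C8 on both sides, and the ring stays on S5. On the right stand `C[CH:8]=[S:3]`, which holds C8 and S3, and `[OH:7][S:5]c1cc(F)cc(F)c1`, in which O7 carries the former H8.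

Three questions stay open from the drawing alone: where the transition state lies, how high it stands, and how far the changing bonds have come there. Two conventions apply to what comes next. Unless something else is named, an energy here is an electronic energy at B3LYP-D3(BJ)/def2-SVP in the gas phase and a barrier is counted from the minimum at the reactant end of the path. Bond orders are Wiberg bond orders in the IAO basis and charges are IAO charges.

H8, C8, O7, S3 and S5 are the atoms to watch along the path. In the calculation, once 1% of the stretch of the path in which the bonds change lies behind, the electronic energy at B3LYP-D3(BJ)/def2-SVP in the gas phase has come to 3.2 kcal/mol above the minimum at the reactant end of the path; H8-O7 measures 1.97 Å (bond order 0.05), H8-C8 measures 1.11 Å (0.89), S3-S5 measures 2.32 Å (0.69).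

From these atoms, attention turns to the saddle point of the path. Where does the transition state lie? The transition state comes at 51% of the stretch of the path in which the bonds change. How high does it stand? Here the calculation arrives at a barrier of 17.4 kcal/mol at B3LYP-D3(BJ)/def2-SVP in the gas phase, in electronic energy, above the minimum at the reactant end of the path. Beside it stands a barrier of 29.2 kcal/mol at ωB97M-V/def2-TZVP//B3LYP-D3(BJ)/def2-SVP in the gas phase, in electronic energy, above the minimum at the reactant end of the path. How far have H8-O7, H8-C8 and S3-S5 come at that point? At the transition state the three forming and breaking bonds stand, on average, at 53% of their change in bond order; under 40% counts as early and over 60% as late, so it is central; the per cent of the stretch measures something else, the place on the way. The path has a single stage.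

The same five atoms, H8, C8, O7, S3 and S5, are read again towards the close of the stretch. There, once 99% of the stretch of the path in which the bonds change lies behind, the electronic energy at B3LYP-D3(BJ)/def2-SVP in the gas phase has come to 8.1 kcal/mol above the minimum at the reactant end of the path; H8-O7 measures 0.99 Å (bond order 0.80), H8-C8 measures 2.01 Å (0.06), S3-S5 measures 2.95 Å (0.10). At 99% of that stretch the path is not yet at its end: the energy there lies 6.9 kcal/mol above the minimum at the product end of the path. The calculation gives a reaction energy of 1.2 kcal/mol at B3LYP-D3(BJ)/def2-SVP in the gas phase, in electronic energy, between the minima at the two ends of the path. Oxidised sulfur needs a larger basis than def2-SVP. This step's reaction energy is better taken from ωB97M-V/def2-TZVP, which on the same geometries gives +10.2 kcal/mol.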